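`CC[S@:2](=O)c1cccc(C#N)c1.C[C:1](=[O:8])[O:4][OH:3]`

Which bonds have to be made and which broken among S2, O3, O4, O8 and H3 in `CC[S@:2](=O)c1cccc(C#N)c1.C[C:1](=[O:8])[O:4][OH:3]>>CC[S@:2](=O)(c1cccc(C#N)c1)=[O:3].C[C:1]([OH:8])=[O:4]`? Two bonds form, S2-O3 and H3-O8, and two break, O3-H3 and O3-O4.

As drawn, from left to right, this step is an oxidation of a sulfoxide to a sulfone by a peracid.

What do the two molecules bring? The sulfoxide `CC[S@:2](=O)c1cccc(C#N)c1` brings the sulfur atom S2. The peracid `C[C:1](=[O:8])[O:4][OH:3]` brings a chain of atoms: C1 carries O8 by a double bond and O4 by a single bond, O4 is joined to O3, and O3 carries H3.

What sits on the reacting sulfur? As drawn, S2 carries an ethyl group, a benzene ring and an unlabelled oxygen with a double bond. The sulfoxide is drawn with a defined configuration at S2. The ring bears a cyano group in the meta position: one ring carbon lies between the carbon that holds S2 and the carbon that holds the cyano group.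

What sits on and beside the reacting oxygens? C1, the neighbour of both O4 and O8, carries a methyl group. O3 is bonded to O4 and H3 and to nothing else, and O3-O4 is the one oxygen-oxygen bond in the peracid.

Where does each moving atom end up? O3 ends on S2: S2-O3 forms and O3-O4 breaks. H3 ends on O8: O3-H3 breaks and H3-O8 forms. The sulfone `CC[S:2](=O)(=[O:3])c1cccc(C#N)c1` has S2 bearing two doubly bonded oxygens, the ethyl group and the same ring.

What becomes of the carbon end of the peracid? It leaves as the carboxylic acid `C[C:1](=[O:4])[OH:8]`, in which C1 keeps its methyl group and both O4 and O8. C1-O8 drops to a single bond, and O4-C1 rises to a double bond. O8 now carries the former H3.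

What stays as it was? The ethyl group, the benzene ring, the cyano group and the methyl group keep their bonds as drawn. The count of oxygens closes: the peracid has three and the acid two, the sulfoxide has one and the sulfone two.

A bond's progress is the share made of its change in Wiberg bond order from end to end of the path; the energies, electronic, in the gas phase, at B3LYP-D3(BJ)/def2-SVP, count from the complex of the two partners. This step's barrier is 13.7 kcal/mol and its reaction energy -62.2 kcal/mol. The saddle point has S2-O3 at 2.10 Å (bond order 0.35), H3-O8 at 1.65 Å (bond order 0.15), O3-H3 at 1.01 Å (bond order 0.71) and O3-O4 at 1.80 Å (bond order 0.51).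

The 47 steps of its class, computed alike, have a median of 24% for how far the four forming and breaking bonds have come at the saddle point, and eight of ten lie between 21% and 26%; here it is 25% on the mean: this step lies at the upper edge of that span, within a point of its end. Cut in two at their median reaction energy, -64.1 kcal/mol, these steps part so: the more downhill half has its saddle points at a median of 23%, the other half at 25%: 2 points apart, the more downhill half the less far along, but step by step the tie is weak (a correlation of +0.46 between reaction energy and progress; under +0.50): in this class the two halves do not part clearly; this step is of the less downhill half. Three classes computed alike, in the order of their median reaction energies, each with that median and with the median of how far the bonds have come at its saddle points: this step's class, 47 steps: -64.1 kcal/mol, 24%; a 1,3-dipolar cycloaddition of a nitrile oxide to an alkene, 1,493 steps: -34.6 kcal/mol, 26%; an uncatalysed transfer of two hydrogens from an alcohol to an imine, 92 steps: +4.0 kcal/mol, 51%. A next step of this step's class has 3 points to allow for around the class's median: eight of ten or more of its steps keep within that. Oxidised sulfur needs a larger basis than def2-SVP. On the same geometries the more reliable ωB97M-V/def2-TZVP gives this step a reaction energy of -76.2 kcal/mol. At ωB97M-V/def2-TZVP the median reaction energy for this step's class would be about -78 kcal/mol in place of -64.1 kcal/mol. At ωB97M-V/def2-TZVP the median reaction energy for the 1,3-dipolar cycloaddition of a nitrile oxide to an alkene would be about -45 kcal/mol in place of -34.6 kcal/mol.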